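`Cl[C:4]([CH:9]=[C:10]=[O:3])=[O:6].C[C:1](CC(F)F)=[O:7]>>C[C@:1]1(CC(F)F)[O:6][C:4](Cl)=[CH:9][C:10](=[O:3])[O:7]1`

`CC(C)O[C:4](=[O:6])[CH:9]=[C:10]=[O:3].C[C:1](CC(F)F)=[O:7]>>CC(C)O[C:4]1=[CH:9][C:10](=[O:3])[O:7][C@:1](C)(CC(F)F)[O:6]1`

The two reactions shown share their class: either one, taken from left to right as drawn, is a [4+2] cycloaddition of an alpha-oxoketene with a carbonyl compound to a 1,3-dioxin-4-one.

The single change between the two structures is the group on C4: a chlorine atom in the chloro member, an isopropoxy group bonded through its oxygen in the isopropoxy member. The left-hand side of each reaction holds two separate molecules. One is the alpha-oxoketene, with C4 doubly bonded to O6 and singly bonded to C9, C9 doubly bonded to C10, and C10 doubly bonded to O3. The other is the carbonyl compound, whose carbonyl carbon C1 is doubly bonded to O7 and carries a methyl group and a difluoroethyl group. The right-hand side of each reaction is one molecule with a six-membered ring. Its ring atoms run C1, O6, C4, C9, C10, O7 and back to C1, and O3 stands outside the ring on C10. In both members, O6-C1 is a new bond and C10-O7 is a new bond. C4-C9 rises to a double bond. O6-C4 drops to a single bond, C9-C10 drops to a single bond, and C1-O7 drops to a single bond. On each side the changed group sits directly on C4, an atom whose bonds change. C4 is a carbonyl carbon on the left-hand side and a ring atom on the right-hand side, and on both sides it is bonded to O6, one end of the new bond O6-C1.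

Reaction energies are ranked with their signs, the more negative being the lower, and not ranked at 1.0 kcal/mol or less apart; structures are not part of the comparison: reactants and products are the gas-phase ones in both media; one definition serves both members: right-hand side less left-hand side, taken between the separate, relaxed molecules of the two sides; neither the kind of energy nor the level changes: each number is an electronic reaction energy at B3LYP-D3(BJ)/def2-SVP.

In the gas phase the reaction energy of the chloro member is -19.4 kcal/mol and that of the isopropoxy member -19.6 kcal/mol; with a difference of 0.2 kcal/mol no lower member is named.

The chloro member's reaction energy in a conductor-like polarizable continuum model of toluene amounts to -17.8 kcal/mol, the isopropoxy member's to -18.9 kcal/mol; the isopropoxy member's reaction energy is the lower of the two, by 1.1 kcal/mol.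

On paper, the isopropoxy member's reaction forwards and the chloro member's backwards add up to an exchange, whose energy is the isopropoxy member's reaction energy less the chloro member's.

As the medium changes, the chloro member's reaction energy shifts by +1.6 kcal/mol, the isopropoxy member's by +0.7 kcal/mol: the difference goes from -0.2 kcal/mol to -1.1 kcal/mol, a change of 0.9 kcal/mol.

In this class, where 824 pairs of 468 reactions are counted, the median sizes are 0.9 kcal/mol for the shift of a reaction energy and 0.3 kcal/mol for the change of a difference; in eight pairs out of ten the change stays at 0.6 kcal/mol or less; 551 pairs can be ranked in the gas phase, and in the conductor-like model of toluene the ranking is unchanged in 524, reversed in none and lost, as too close, in 27; the pairs counted for the class include this pair.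

Looking ahead to the next pair of this class, estimate the difference in the conductor-like model of toluene by the one in the gas phase; eight times out of ten the two lie within 0.6 kcal/mol; the ranking is kept in 524 of 551 ranked pairs; one reaction energy alone shifts by 0.9 kcal/mol in the median, at least double the 0.3 kcal/mol of a difference; the counts compare one setting with the other and give no verdict on the continuum model.

The rule, applied to this pair, misses by 0.9 kcal/mol, outside the 0.6 kcal/mol allowed; no ranking can be given in the gas phase; in the conductor-like model of toluene the isopropoxy member is the lower.

How often such an estimate holds was counted on some computed cases of the class; for further cases it may hold less often.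

With the geometries unchanged, a better level, ωB97M-V/def2-TZVP, gives gas-phase reaction energies of -19.0 kcal/mol for the chloro member and -16.8 kcal/mol for the isopropoxy member. By those values the chloro member has the lower reaction energy. In toluene, by the same solvent shifts as above, they become -17.4 kcal/mol for the chloro member and -16.1 kcal/mol for the isopropoxy member, so there the chloro member has the lower reaction energy, the reverse of the order found above.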